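`C[C@@H:2]1[CH:5]=[C:1](C(F)(F)F)[CH2:8][O:6][C:9]1=O>>C/[CH:2]=[CH:5]\[C:1](C(F)(F)F)=[CH2:8].O=[C:9]=[O:6]` and `C[C@H:2]1[CH:5]=[C:1](Cl)[CH2:8][O:6][C:9]1=O>>C/[CH:2]=[CH:5]\[C:1](Cl)=[CH2:8].O=[C:9]=[O:6]`.

Taken from left to right as drawn, the one reaction is a retro-hetero-Diels-Alder loss of carbon dioxide from a 3,6-dihydro-2-pyranone to a diene and so is the other.

Apart from the configuration drawn at C2, which does not affect the energies, the single change between the two structures is the group on C1: the trifluoromethyl member carries a trifluoromethyl group there, the chloro member a chlorine atom. The left-hand side of each member is one molecule, a six-membered ring. Its ring atoms run C2, C5, C1, C8, O6, C9, with a double bond between C5 and C1 and a carbonyl oxygen on C9. The right-hand side of each member is two molecules: an open-chain diene and carbon dioxide. In both members the bonds C2-C9 and C8-O6 are gone on the right-hand side, and the ring is open. C2-C5 rises to a double bond, and C1-C8 rises to a double bond. C5-C1 drops to a single bond. O6-C9 rises to a double bond, and C9 with its two oxygen atoms makes up the carbon dioxide. On each side the changed group stands on C1 itself, an atom whose bonds to C5 and C8 both change. C1 is next to C8, an end of the broken C8-O6 bond. On the right-hand side C1 is an inner carbon of the diene.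

Structures are not part of the comparison: reactants and products are the gas-phase ones in both media; what is compared throughout is the electronic reaction energy at B3LYP-D3(BJ)/def2-SVP; lower means further towards the negative; at 1.0 kcal/mol or less apart, two reaction energies are too close to call; either member's reaction energy is a difference between the separate, relaxed molecules of the two sides: right-hand side less left-hand side.

In the gas phase the reaction energy of the trifluoromethyl member is 3.4 kcal/mol and that of the chloro member 2.3 kcal/mol; the chloro member's reaction energy is the lower of the two, by 1.1 kcal/mol.

In a conductor-like polarizable continuum model of acetonitrile the trifluoromethyl member shows a reaction energy of 6.6 kcal/mol, the chloro member one of 5.1 kcal/mol: the chloro member is lower in reaction energy by 1.5 kcal/mol.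

Subtracting the trifluoromethyl member's reaction energy from the chloro member's gives the energy of a formal exchange: the chloro member's reaction forwards, the trifluoromethyl member's backwards.

Between the gas phase and the conductor-like model of acetonitrile the shifts in reaction energy are +3.2 kcal/mol for the trifluoromethyl member, +2.8 kcal/mol for the chloro member: the difference goes from -1.1 kcal/mol to -1.5 kcal/mol, a change of 0.4 kcal/mol.

Within the class (300 counted pairs from 247 reactions), a reaction energy shifts by 3.2 kcal/mol in the median, a difference by 0.5 kcal/mol (sizes only); eight in ten differences change by 1.0 kcal/mol at most; ranking is possible in the gas phase for 215 pairs: in the conductor-like model of acetonitrile the ranking comes out the same in 198, opposite in 1, too close to call in 16; this pair was itself counted.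

If the pair is a new one of this class, carry the difference in the gas phase over unchanged; eight times out of ten the difference in the conductor-like model of acetonitrile lies within 1.0 kcal/mol of that; the ranking is kept in 198 of 215 ranked pairs; the 0.5 kcal/mol of a difference compares with 3.2 kcal/mol for a reaction energy on its own: at least double; what is measured is the change of medium, not the error of the continuum model.

For this pair the rule is off by 0.4 kcal/mol, a miss within the 1.0 kcal/mol that covers eight pairs in ten; the chloro member stays the lower member, in the gas phase and in the conductor-like model of acetonitrile.

How often such an estimate holds was counted on some computed cases of the class; for further cases it may hold less often.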